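`COC[C:4]1=[CH:6][CH:3]=[CH:8][C@@H:1]1[B:2](C)C`

A: Start with the ring of the reactant. A dimethylboryl group sits on C1, which also bears a hydrogen, and a methoxymethyl group sits on the neighbouring C4. C4 is the end of a double bond to C6. The step as drawn is `COC[C:4]1=[CH:6][CH:3]=[CH:8][C@@H:1]1[B:2](C)C>>COC[C@@:4]1([B:2](C)C)[CH:6]=[CH:3][CH:8]=[CH:1]1`.

B: Which bonds have to change?

A: B2-C4 forms and B2-C1 breaks. In the drawn ring, C4-C6 and C3-C8 each drop to a single bond, while C1-C8 and C6-C3 each rise to a double bond.

B: And the name of the step?

A: The step drawn here, read from left to right, is a [1,5]-sigmatropic shift of a boryl group around a cyclopentadiene ring.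

B: What would one expect from the structures alone?

A: The forecaster reasoned that the vacant p orbital on boron should accept electron density from the ring at the transition state, and that this should keep the barrier low. For the far end of the step, the forecaster expected the product to lie above the reactant. It reasoned that a quaternary centre at C4 should cost energy and that the diene should suffer from losing its alkyl group.

B: Then let us have the barrier. Counted how?

A: Unless something else is named, an energy here is an electronic energy at ωB97M-V/def2-TZVP on geometries from B3LYP-D3(BJ)/def2-SVP in the gas phase and a barrier is counted from the reactant at its lowest located minimum. The calculation gives a 7.7 kcal/mol barrier in electronic energy above the reactant at its lowest located minimum at ωB97M-V/def2-TZVP//B3LYP-D3(BJ)/def2-SVP in the gas phase. The blind forecast of 15.0 kcal/mol for the barrier in electronic energy above the reactant at its lowest located minimum at ωB97M-V/def2-TZVP//B3LYP-D3(BJ)/def2-SVP in the gas phase turned out 7.3 kcal/mol too high.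

B: What happens once the vibrations enter?

A: The ladder starts with a 7.5 kcal/mol barrier in electronic energy with zero-point energy above the reactant at its lowest located minimum at ωB97M-V/def2-TZVP//B3LYP-D3(BJ)/def2-SVP in the gas phase. Next comes a 7.0 kcal/mol barrier in enthalpy above the reactant at its lowest located minimum at ωB97M-V/def2-TZVP//B3LYP-D3(BJ)/def2-SVP in the gas phase. The free energy stands as an 8.2 kcal/mol barrier in free energy (harmonic, 1 atm) above the reactant at its lowest located minimum at ωB97M-V/def2-TZVP//B3LYP-D3(BJ)/def2-SVP in the gas phase.

B: What does the treatment of low modes after Grimme do?

A: It gives each vibration an entropy between that of a harmonic oscillator and that of a free rotor, the softer the vibration the closer to the rotor, while zero-point energy and enthalpy stay harmonic. That treatment yields an 8.1 kcal/mol barrier in free energy (low modes after Grimme, 1 atm) above the reactant at its lowest located minimum at ωB97M-V/def2-TZVP//B3LYP-D3(BJ)/def2-SVP in the gas phase.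

B: And the standard state?

A: Changing it gives an 8.2 kcal/mol barrier in free energy (harmonic, 1 M) above the reactant at its lowest located minimum at ωB97M-V/def2-TZVP//B3LYP-D3(BJ)/def2-SVP in the gas phase.

B: Now keep the geometries and change the functional.

A: Side by side, the barrier in electronic energy above the reactant at its lowest located minimum in the gas phase, always with the saddle point and the minima on both sides as optimised at B3LYP-D3(BJ)/def2-SVP, comes to 9.2 kcal/mol at B3LYP-D3(BJ)/def2-SVP, 7.1 kcal/mol at M06-2X/6-311+G(d,p), 6.9 kcal/mol at M06-2X/def2-TZVP, 8.6 kcal/mol at ωB97X-D/6-311+G(d,p) and 7.7 kcal/mol at ωB97M-V/def2-TZVP.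

B: What about a continuum solvent?

A: On the polar side, at B3LYP-D3(BJ)/def2-SVP, in electronic energy, the SMD (solvation model based on density) continuum model of acetonitrile in place of the gas phase moves the barrier, counted from the reactant at its lowest located minimum, by 0.4 kcal/mol: the two values count as about the same. For the other solvent, at B3LYP-D3(BJ)/def2-SVP, in electronic energy, the SMD (solvation model based on density) continuum model of toluene in place of the gas phase moves the barrier, counted from the reactant at its lowest located minimum, by 0.4 kcal/mol: the two values count as about the same.

B: Where does the step lead?

A: The step has a reaction energy that comes to 4.0 kcal/mol in electronic energy between the minima at the two ends of the path at ωB97M-V/def2-TZVP//B3LYP-D3(BJ)/def2-SVP in the gas phase. The step comes with a reaction energy that comes to 3.2 kcal/mol in electronic energy between the reactant and the product, each at its lowest located minimum at ωB97M-V/def2-TZVP//B3LYP-D3(BJ)/def2-SVP in the gas phase. The blind forecast of 3.0 kcal/mol for the reaction energy in electronic energy between the reactant and the product, each at its lowest located minimum at ωB97M-V/def2-TZVP//B3LYP-D3(BJ)/def2-SVP in the gas phase turned out 0.2 kcal/mol too low, which counts as a hit.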